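Two bonds have to be made in `O=[C:2]=[C:9](F)F.C[Si](C)(C)[C:7]#[C:1]S(C)(=O)=O>>C[Si](C)(C)[C:7]1=[C:1](S(C)(=O)=O)[C:2](=O)[C:9]1(F)F`: C9-C7 and C2-C1. As drawn, from left to right, this step is a [2+2] cycloaddition of a ketene with an alkyne to a cyclobutenone. A second start with the sulfonyl group turned by a quarter turn about its bond to the alkyne carbon led to another saddle point, higher in electronic energy (b3lyp-d3bj with def2-svp), so the saddle point given here is the lower of the two found, and its barrier is not shown to be the lowest.

The molecule on the left is difluoroketene, a chain of three heavy atoms in which the central carbon C2 carries a double bond to oxygen and a second double bond, C9-C2, to the terminal carbon C9. Both fluorine atoms stand on C9, and C9 bears no other substituent. The other reactant is an alkyne, with the triple bond C1-C7 between two carbons that each carry one group: a trimethylsilyl group on C7, joined through silicon, and a methylsulfonyl group on C1, joined through sulfur. The right-hand side is one molecule, a four-membered carbocycle with one carbon-carbon double bond in the ring and one carbonyl group on it. C9-C7 links the fluorine-bearing carbon to the silicon-bearing carbon, and C2-C1 links the carbonyl carbon to the sulfur-bearing carbon. C9-C2 drops to a single bond, which leaves C9 with four single bonds: two to fluorine, one to C2 and one to C7. C1-C7 gives up one of its three bonds and stands as the double bond of the ring. What is gone from the left-hand side is one bond between C9 and C2 and one between C1 and C7.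

All energies are electronic energies in the gas phase; reaction energies are differences between the separate, relaxed molecules of the two sides; the two levels differ in how the energy is computed, not in the structures: the geometries are those of B3LYP-D3(BJ)/def2-SVP. At B3LYP-D3(BJ)/def2-SVP this step's reaction energy is -77.0 kcal/mol; at ωB97M-V/def2-TZVP it is -71.4 kcal/mol, a shift of +5.6 kcal/mol. Over 108 counted steps of this class, the shift has its median at +2.4 kcal/mol; +0.3 kcal/mol to +3.7 kcal/mol holds eight of ten; this step, not one of those counted, lies over that span. With a further step of this class in hand, its reaction energy at B3LYP-D3(BJ)/def2-SVP plus 2.4 kcal/mol stands for the one at ωB97M-V/def2-TZVP, usually to within 2.1 kcal/mol, as far as that span reaches from the median; what the margin covers is the shift's spread among the counted steps, not the error of either level; in this class the margin exceeds half of the median shift (2.1 kcal/mol against 2.4 kcal/mol): eight of ten counted steps shift the same way, by anything from +0.3 kcal/mol to +3.7 kcal/mol, so the rule gives the direction rather than the size. For this step the rule yields -77.0 kcal/mol plus 2.4 kcal/mol, that is -74.6 kcal/mol; at ωB97M-V/def2-TZVP the calculation gives -71.4 kcal/mol, a gap of 3.2 kcal/mol, outside the margin; the rule aside, 5.6 kcal/mol separates the value at B3LYP-D3(BJ)/def2-SVP from the value at ωB97M-V/def2-TZVP.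

How often such an estimate holds was counted on some computed cases of the class; for further cases it may hold less often.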